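Which bonds have to be made and broken in `CCC(=O)C[CH2:5][C:6](C)(C)[S@@:2](C)=[O:8]>>CCC(=O)C[CH:5]=[C:6](C)C.C[S:2][OH:8]`, between which named atoms, and what stands on each side of the arrow?

The step drawn here, read from left to right, is a sulfoxide syn elimination.

H5-O8 is the one new bond, and H5-C5 and C6-S2 are the two bonds that break. H5 passes from C5 to O8, and C5-C6 rises to a double bond. The reactant is one molecule with two functional groups, a ketone and a sulfoxide. The carbonyl carbon bears an ethyl group and a chain that runs through an unlabelled methylene to C5, a methylene carbon carrying H5, and on to C6. C6 carries two methyl groups and S2. S2 carries a methyl group and O8, and it is drawn with a defined configuration. The sulfur-oxygen bond is drawn double in this molecule and single on the product side. Two molecules stand on the product side. One is a ketone with the ethyl group on its carbonyl carbon and a chain ending in the double bond between C5 and C6, where C5 carries one hydrogen and C6 two methyl groups. The other is methanesulfenic acid, in which S2 bears the methyl group and O8, and O8 bears the former H5.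

Electronic energies in the gas phase are used throughout; one set of geometries, optimised at B3LYP-D3(BJ)/def2-SVP, serves both levels; each reaction energy is taken between the separate, relaxed molecules of the two sides.

From B3LYP-D3(BJ)/def2-SVP to B3LYP-D3(BJ)/def2-TZVP this step's reaction energy goes from 13.1 kcal/mol to 16.4 kcal/mol: the reaction energy shifts by +3.3 kcal/mol.

Within the class, over 87 counted steps, the shift has its median at +5.3 kcal/mol; +2.9 kcal/mol to +6.2 kcal/mol holds eight of ten; this step is among those counted and lies inside that span.

Given a further step of the class, its reaction energy at B3LYP-D3(BJ)/def2-SVP plus 5.3 kcal/mol stands for the one at B3LYP-D3(BJ)/def2-TZVP, give or take 2.4 kcal/mol, that span's farthest reach from its median; it is the shift's spread that the margin measures: how near either level comes to the true value is another matter.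

On this step: 13.1 kcal/mol plus 5.3 kcal/mol gives 18.4 kcal/mol; at B3LYP-D3(BJ)/def2-TZVP the calculation gives 16.4 kcal/mol, a gap of 2.0 kcal/mol, inside the margin.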